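Two paths start from the same two molecules, and before any energy is named it has to be settled what differs between them. Take `C[C:2](C)=[S+:1][O-:5]`: S1 carries the positive charge and is doubly bonded to C2, O5 carries the negative charge, and C2 bears two methyl groups. Then take `CCOC[C:4]#[CH:9]`: C4 and C9 are joined by a triple bond, C4 bears the ethoxymethyl group and C9 a hydrogen. C2 and O5 must each gain a bond to a carbon of that triple bond, and there are two ways to pair them.

The substituted carbon at carbon path joins C2 to C4 and O5 to C9: `C[C:2](C)=[S+:1][O-:5].CCOC[C:4]#[CH:9]>>CCOC[C:4]1=[CH:9][O:5][S:1][C:2]1(C)C`. The substituted carbon at oxygen path swaps the pairs, joining C2 to C9 and O5 to C4: `C[C:2](C)=[S+:1][O-:5].CCOC[C:4]#[CH:9]>>CCOC[C:4]1=[CH:9][C:2](C)(C)[S:1][O:5]1`. The names say where C4, the carbon with the ethoxymethyl group, ends up: on C2, a carbon, or on O5, an oxygen. Each product holds a ring of five atoms, and in each C2-S1 drops to a single bond and C4-C9 to a double bond. The drawings end here: they tell which bonds must form, and they hold no distance and no energy.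

Three things stay open. What do the two transition states look like? How high is each barrier? Do those barriers separate the two paths?

Start with the substituted carbon at carbon path, where the two new bonds have to be looked at one by one. Its saddle point, with the reacting atoms in a ring of five atoms, shows lengths of 2.31 Å for C2-C4 and 2.06 Å for O5-C9 at the transition state of the substituted carbon at carbon path. A distance between two atoms still leaves a question open: how far has each bond come on its way to the product? For that measure, the bond orders are of Wiberg's kind, in the IAO basis, at B3LYP-D3(BJ)/def2-SVP. On this path, the two forming bonds have made 31% of their change in bond order on average at the transition state of the substituted carbon at carbon path.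

The same questions go to the substituted carbon at oxygen path, whose reacting atoms also form a ring of five atoms. Its saddle point shows lengths of 2.15 Å for C2-C9 and 2.25 Å for O5-C4 at the transition state of the substituted carbon at oxygen path. Here, the two forming bonds have made 30% of their change in bond order on average.

The heights come next, and here the level is ωB97M-V/def2-TZVP//B3LYP-D3(BJ)/def2-SVP in the gas phase, energies are told in electronic energy and a barrier is measured from the separated molecules, save where something else is named. For the two barriers themselves, the barrier in electronic energy above the separated molecules at ωB97M-V/def2-TZVP//B3LYP-D3(BJ)/def2-SVP in the gas phase on the substituted carbon at oxygen path, 23.2 kcal/mol, and that on the substituted carbon at carbon path, 24.2 kcal/mol, are about the same. Are they apart by enough to separate the paths? The barrier in electronic energy above the separated molecules at ωB97M-V/def2-TZVP//B3LYP-D3(BJ)/def2-SVP in the gas phase of the substituted carbon at carbon path and that of the substituted carbon at oxygen path lie 1.0 kcal/mol apart, which counts as about the same. Can one path be named from this gap? The substituted carbon at oxygen path and the substituted carbon at carbon path lie too close to name a winner.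

With the energies in hand, a sceptic goes back to the two saddle points and asks what sets them apart, one question at a time. How far has each come, on average, in bond making? The mean share of their change in bond order that the two forming bonds have made at the transition state of the substituted carbon at oxygen path, 30%, and that at the transition state of the substituted carbon at carbon path, 31%, are about the same. Is that change shared evenly between the two forming bonds? The synchronicity at the transition state of the substituted carbon at carbon path, 0.98, is larger than that at the transition state of the substituted carbon at oxygen path, 0.78. Looking closely at the pair on one path, C2-C4 and O5-C9 are about equally far along at the transition state of the substituted carbon at carbon path. Where do the saddle points stand between the starting molecules and the products? The transition state is early in both paths.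

Do the products separate the paths, then? The reaction energy in electronic energy between the separate, relaxed molecules of the two sides at ωB97M-V/def2-TZVP//B3LYP-D3(BJ)/def2-SVP in the gas phase on the substituted carbon at oxygen path, -50.0 kcal/mol, and that on the substituted carbon at carbon path, -49.2 kcal/mol, are about the same. A second pair of barriers belongs here, for the reader to weigh: the barrier in electronic energy above the separated molecules at B3LYP-D3(BJ)/def2-SVP in the gas phase on the substituted carbon at carbon path, 14.2 kcal/mol, is higher than that on the substituted carbon at oxygen path, 13.1 kcal/mol.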